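What exactly comes apart in this molecule, and what stands on each side of the step?

The groups on the reacting atoms are the place to begin, and they stand in the drawing: `N#Cc1ccc([C@@H:4]2[CH2:2][C@H:10]3[CH:8]=[CH:9][C@@H:7]2[CH:11]=[CH:1]3)cc1>>N#Cc1ccc([CH:4]=[CH2:2])cc1.[cH:10]1[cH:8][cH:9][cH:7][cH:11][cH:1]1`.

The step drawn here, read from left to right, is a retro-Diels-Alder loss of an alkene from a bicyclooctadiene to an arene.

C4 carries one hydrogen and a benzene ring with a cyano group para to it. C2 is a methylene carbon, with two hydrogens and no other group. C7 and C10 each carry one hydrogen. Next to C10 stand C8 and C1, next to C7 stand C9 and C11, and each of these four is an alkene carbon with one hydrogen.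

The frame of the reactant has eight carbons, laid out as three two-carbon bridges between two bridgehead atoms. C7 and C10 are those bridgeheads. One bridge is the saturated C4-C2, and the other two are C8-C9 and C11-C1, each drawn double.

Two bonds break: C10-C2 and C7-C4. These are the links between the saturated bridge and the bridgeheads. C4-C2 rises to a double bond, and the product that holds it is styrene with a cyano group at the para position, `[CH2:2]=[CH:4]c1ccc(C#N)cc1`, with C4 as the ring-bound vinyl carbon and C2 as the methylene end.

C10, C8, C9, C7, C11 and C1 make up the ring of the second product, benzene, `[cH:10]1[cH:8][cH:9][cH:7][cH:11][cH:1]1`. C10-C8, C10-C1, C9-C7 and C7-C11, drawn single in the reactant, gain double-bond character. C8-C9 and C11-C1 are the two double bonds of that ring in the reactant, and benzene has all its ring bonds drawn alike.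

The comparison is of electronic energies in the gas phase; the geometries come from B3LYP-D3(BJ)/def2-SVP and stay the same at both levels; each reaction energy is taken between the separate, relaxed molecules of the two sides.

At B3LYP-D3(BJ)/def2-SVP this step's reaction energy is -8.4 kcal/mol; at B3LYP-D3(BJ)/def2-TZVP it is -14.2 kcal/mol; the shift is -5.8 kcal/mol.

Over 174 counted steps of this class, the median shift is -6.1 kcal/mol, with eight of ten between -6.5 kcal/mol and -5.8 kcal/mol; this step, one of those counted, lies at the upper end of that span.

Given a further step of the class, the reaction energy at B3LYP-D3(BJ)/def2-TZVP is estimated as the one at B3LYP-D3(BJ)/def2-SVP less 6.1 kcal/mol, with a margin of 0.4 kcal/mol, as far as that span reaches from the median; it is the shift's spread that the margin measures: how near either level comes to the true value is another matter.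

Worked on this step, -8.4 kcal/mol less 6.1 kcal/mol makes -14.5 kcal/mol; the value computed at B3LYP-D3(BJ)/def2-TZVP is -14.2 kcal/mol; the difference, 0.3 kcal/mol, is inside the margin; the rule aside, 5.8 kcal/mol separates the value at B3LYP-D3(BJ)/def2-SVP from the value at B3LYP-D3(BJ)/def2-TZVP. This step's reaction energy is better taken from ωB97M-V/def2-TZVP, which on the same geometries gives -2.6 kcal/mol.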